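`CC(C)[N:8]=[N+:6]=[N-:7].c1coc([C:9]#[CH:5])c1`

Study notes, one azide step, drawing first. N8 carries the isopropyl group, N7 is the bare terminal nitrogen of the azide, and N6 stands between them. On the alkyne, C9 carries the furan ring, attached at the ring carbon next to oxygen, and C5 carries a single hydrogen. The reaction as drawn: `CC(C)[N:8]=[N+:6]=[N-:7].c1coc([C:9]#[CH:5])c1>>CC(C)[n:8]1[n:6][n:7][c:9](-c2ccco2)[cH:5]1`. As drawn, from left to right, this step is a 1,3-dipolar cycloaddition of an azide to an alkyne.

N8 goes to C5 and N7 goes to C9, so a ring of five atoms closes: N8, N6, N7, C9, C5. In the product the isopropyl group sits on the ring nitrogen next to the carbon with the hydrogen, and the furan ring sits on the carbon next to N7.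

Now what the forecaster made of this, before any numbers. From the structures one would expect the furan ring to conjugate with the triple bond, and that should make the alkyne a somewhat better partner than a plain alkyl alkyne. The forecaster expected the barrier to sit a little below that of an unactivated terminal alkyne. The forecaster reasoned that the isopropyl group beside the ring hydrogen would trim it slightly too. The step itself should run downhill. The forecaster reasoned that two pi bonds are traded for the two new bonds and that an aromatic ring is created. The forecaster thought the lost conjugation between furan and alkyne would keep the release from being extreme.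

Now for the height of the climb: energies are given in electronic energy at ωB97M-V/def2-TZVP//B3LYP-D3(BJ)/def2-SVP in the gas phase and a barrier is counted from the separated molecules, unless something else is named. For this step the calculation finds a barrier that comes to 18.0 kcal/mol in electronic energy above the separated molecules at ωB97M-V/def2-TZVP//B3LYP-D3(BJ)/def2-SVP in the gas phase. As to that climb, the blind forecast of 24.5 kcal/mol for the barrier in electronic energy above the separated molecules at ωB97M-V/def2-TZVP//B3LYP-D3(BJ)/def2-SVP in the gas phase proved 6.5 kcal/mol too high.

Next question: what becomes of it on the same geometries at other levels? The barrier in electronic energy above the separated molecules in the gas phase, always with the saddle point and the minima on both sides as optimised at B3LYP-D3(BJ)/def2-SVP, comes to 12.4 kcal/mol at B3LYP-D3(BJ)/def2-SVP, 17.8 kcal/mol at M06-2X/6-311+G(d,p), 15.6 kcal/mol at PBE0-D3(BJ)/def2-TZVP, 16.1 kcal/mol at ωB97X-D/def2-SVP and 18.0 kcal/mol at ωB97M-V/def2-TZVP. The geometry's own level is the natural reference, so I note each shift separately. Taking them one at a time, set against B3LYP-D3(BJ)/def2-SVP, M06-2X/6-311+G(d,p)//B3LYP-D3(BJ)/def2-SVP raises the barrier, counted from the separated molecules, by 5.4 kcal/mol; both barriers are in electronic energy in the gas phase. Next, set against B3LYP-D3(BJ)/def2-SVP, PBE0-D3(BJ)/def2-TZVP//B3LYP-D3(BJ)/def2-SVP raises the barrier, counted from the separated molecules, by 3.2 kcal/mol; both barriers are in electronic energy in the gas phase. And for the third, set against B3LYP-D3(BJ)/def2-SVP, ωB97X-D/def2-SVP//B3LYP-D3(BJ)/def2-SVP raises the barrier, counted from the separated molecules, by 3.7 kcal/mol; both barriers are in electronic energy in the gas phase.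

Where does the step lead? The path ends with a reaction energy that comes to -73.3 kcal/mol in electronic energy between the minima at the two ends of the path at ωB97M-V/def2-TZVP//B3LYP-D3(BJ)/def2-SVP in the gas phase. The geometry's level gives a reaction energy that comes to -71.2 kcal/mol in electronic energy between the minima at the two ends of the path at B3LYP-D3(BJ)/def2-SVP in the gas phase. The two sides show a reaction energy that comes to -76.9 kcal/mol in electronic energy between the separate, relaxed molecules of the two sides at ωB97M-V/def2-TZVP//B3LYP-D3(BJ)/def2-SVP in the gas phase. The blind forecast of -62.0 kcal/mol for the reaction energy in electronic energy between the separate, relaxed molecules of the two sides at ωB97M-V/def2-TZVP//B3LYP-D3(BJ)/def2-SVP in the gas phase proved 14.9 kcal/mol too high.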